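How close can someone come to this step's barrier and bond lengths from the drawn structures alone?

Let us begin with what the forecaster had in hand. It could see the structures, the bonds that change, the level, the medium and the question asked, and it could see no number of the calculation. The step as drawn is `c1c(cccc1)-n1n[n+]([c:8](c1Br)[Cl:6])[O-].c1c[c:2](ccc1F)[O-:5]>>Brc1[c:8]([n+]([O-])nn1-c1ccccc1)[O:5][c:2]1ccc(cc1)F.[Cl-:6]`. As drawn, the step is an attack of an anion at a halogen-bearing aromatic carbon. Reading the labels, C8 bears Cl6 in the substrate, and O5 of the 4-fluorophenoxide carries the negative charge. C8-O5 forms and C8-Cl6 breaks, so chloride departs.

The forecaster reasoned that C8 should be the electrophilic site, next to the positively charged ring nitrogen. It thought the neighbouring ring nitrogens and the bromine would draw further electron density away. Repulsion between the incoming anion and the negative oxygen on the ring should work against the attack. The forecaster judged that a five-membered adduct would gain limited stabilisation. It thought chloride a good leaving group. The forecaster concluded that one displacement should occur at a single transition state, with any anionic adduct very shallow at best. The forecaster expected the oxygen well engaged and the chlorine noticeably stretched at that transition state. The forecaster reasoned that the disruption of the ring should be offset by the activation from the charged nitrogen. It guessed a figure for the barrier from that balance, and it guessed a length for each of the two changing bonds.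

Now to the calculation. The source of both energies and geometries is OrbMol v2 (a neural network potential). Barriers count from the two partners' complex, in gas-phase electronic energy. The step as a whole comes with a reaction energy of -18.6 kcal/mol, from one end of the path to the other, where the products remain together as one complex. The climb to the saddle point comes out as a 21.1 kcal/mol barrier. The blind forecast of 17.0 kcal/mol for the barrier lies 4.1 kcal/mol under the calculated value. The start is one located arrangement of the partners, in one conformer, which need not be the lowest.

Charges and Wiberg bond orders were taken from GFN2-xTB. The bonds around O5 and C8 show a C8-O5 bond order of 0.56 at the transition state, a C8-Cl6 bond order of 0.88 and a C2-O5 bond order of 1.14.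

Now the new bond between carbon and oxygen. The optimised structures have C8-O5 at 1.34 Å at the product end of the path and C8-O5 measuring 1.70 Å at the transition state. The forecast of 1.90 Å for C8-O5 is 0.20 Å longer than the calculated value.

The breaking bond remains. Its two pictures give C8-Cl6 measuring 1.68 Å at the reactant end and C8-Cl6 measuring 1.79 Å at the saddle point. The guess of 1.95 Å for C8-Cl6 is 0.16 Å longer than the calculated value. The potential stands in for ωB97M-V/def2-TZVPD. A shift fitted to DFT on like steps lowered the energy of the saddle point by three tenths of a kcal/mol.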